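In the step `Cl[C:5]1=[CH:2]C[CH:6]=[CH:1]1.c1coc(C[CH:7]=[O:4])n1>>Cl[C:5]1=[CH:1][C@H:6]2C[C@@H:2]1[O:4][C@@H:7]2Cc1ncco1`, a chlorine atom sits on C5, next to the diene end C2, and a ring methylene links C2 to the other diene end, C6. The aldehyde carbon C7 bears a methylene group that leads to an oxazole ring, and its oxygen O4 carries no further group. As drawn, from left to right, this step is a hetero-Diels-Alder reaction of a diene with a heterodienophile. Two bonds form, C6-C7 and C2-O4, and the reacting atoms make a ring of six atoms at the exo transition state. C1-C5 rises to a double bond, while C6-C1, C5-C2 and C7-O4 drop to single bonds.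

The forecaster reasoned that the carbon-oxygen double bond was a poor two-atom partner for the diene. A barrier above those of carbon-carbon partners should result. The forecaster expected energy to be released, since two sigma bonds would replace that double bond and the diene. It reasoned that a weak carbon-oxygen sigma bond would limit the gain, but that premise is mistaken: such a bond is about as strong as a carbon-carbon one, and the limit comes from losing the strong carbonyl pi bond.

How high is the climb to the saddle point? What follows is electronic energy at ωB97M-V/def2-TZVP on geometries from B3LYP-D3(BJ)/def2-SVP in the gas phase, with each barrier counted from the separated molecules, wherever nothing else is named. The calculation gives a barrier of 20.6 kcal/mol above the separated molecules, in electronic energy at ωB97M-V/def2-TZVP//B3LYP-D3(BJ)/def2-SVP in the gas phase. The blind forecast of 25.0 kcal/mol for the barrier in electronic energy above the separated molecules at ωB97M-V/def2-TZVP//B3LYP-D3(BJ)/def2-SVP in the gas phase proved 4.4 kcal/mol too high.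

The first correction is zero-point energy, with a barrier of 23.1 kcal/mol above the separated molecules, in electronic energy with zero-point energy at ωB97M-V/def2-TZVP//B3LYP-D3(BJ)/def2-SVP in the gas phase. Enthalpy comes next, with a barrier of 22.2 kcal/mol above the separated molecules, in enthalpy at ωB97M-V/def2-TZVP//B3LYP-D3(BJ)/def2-SVP in the gas phase. Free energy in its harmonic form shows a barrier of 36.3 kcal/mol above the separated molecules, in free energy (harmonic, 1 atm) at ωB97M-V/def2-TZVP//B3LYP-D3(BJ)/def2-SVP in the gas phase. The treatment of low modes after Grimme gives each vibration an entropy between that of a harmonic oscillator and that of a free rotor, closer to the rotor the softer the vibration, while zero-point energy and enthalpy stay harmonic. With these entropies the saddle point stands at a barrier of 37.2 kcal/mol above the separated molecules, in free energy (low modes after Grimme, 1 atm) at ωB97M-V/def2-TZVP//B3LYP-D3(BJ)/def2-SVP in the gas phase. The remaining choice is the standard state, and the low-mode treatment then shows a barrier of 35.3 kcal/mol above the separated molecules, in free energy (low modes after Grimme, 1 M) at ωB97M-V/def2-TZVP//B3LYP-D3(BJ)/def2-SVP in the gas phase. Its harmonic counterpart comes to a barrier of 34.4 kcal/mol above the separated molecules, in free energy (harmonic, 1 M) at ωB97M-V/def2-TZVP//B3LYP-D3(BJ)/def2-SVP in the gas phase.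

What remains is the level of theory. Level after level on the same structures (the saddle point and the minima on both sides, from B3LYP-D3(BJ)/def2-SVP), the barrier in electronic energy above the separated molecules in the gas phase reads 16.6 kcal/mol at B3LYP-D3(BJ)/def2-SVP, 16.3 kcal/mol at PBE0-D3(BJ)/def2-TZVP, 22.5 kcal/mol at ωB97X-D/def2-TZVP and 20.6 kcal/mol at ωB97M-V/def2-TZVP. Taken singly, with B3LYP-D3(BJ)/def2-SVP as the reference, PBE0-D3(BJ)/def2-TZVP//B3LYP-D3(BJ)/def2-SVP moves the barrier, counted from the separated molecules, by no more than 0.3 kcal/mol, in electronic energy in the gas phase: the two values count as about the same. In the other comparison, with B3LYP-D3(BJ)/def2-SVP as the reference, ωB97X-D/def2-TZVP//B3LYP-D3(BJ)/def2-SVP gives a barrier, counted from the separated molecules, that is 5.9 kcal/mol higher, in electronic energy in the gas phase.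

Now the end of the path. The step closes with a reaction energy that comes to -7.2 kcal/mol between the minima at the two ends of the path, in electronic energy at ωB97M-V/def2-TZVP//B3LYP-D3(BJ)/def2-SVP in the gas phase. The two sides show a reaction energy that comes to -13.8 kcal/mol between the separate, relaxed molecules of the two sides, in electronic energy at ωB97M-V/def2-TZVP//B3LYP-D3(BJ)/def2-SVP in the gas phase. The blind forecast of -10.0 kcal/mol for the reaction energy in electronic energy between the separate, relaxed molecules of the two sides at ωB97M-V/def2-TZVP//B3LYP-D3(BJ)/def2-SVP in the gas phase proved 3.8 kcal/mol too high.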